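Before trusting any energy, read the drawing: `C[N:7]=[N+:3]=[N-:8].Clc1cccc([C:6]#[CH:2])c1>>C[n:7]1[n:3][n:8][cH:2][c:6]1-c1cccc(Cl)c1`. A methyl group sits on N7, one end of the azide chain; N8 at the other end carries no substituent, and N3 stands between them. On the alkyne, C6 bears the benzene ring with its chlorine, and C2 bears a hydrogen. Two bonds form, N7-C6 and N8-C2, so the methyl-bearing nitrogen ends up joined to the carbon that holds the benzene ring, and a five-membered ring closes in the product.

The step drawn here, read from left to right, is a 1,3-dipolar cycloaddition of an azide to an alkyne.

What has to be known before any number can be weighed? First, where the structures come from. The saddle point and the minima on both sides were optimised at B3LYP-D3(BJ)/def2-SVP, and every other level named below is a single point on those geometries. At the saddle point the reacting atoms form a ring of five atoms. Two questions stay open. How high is the barrier at the level of the geometries? And how far does the number differ when other levels are applied to the same structures?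

Unless something else is named, barriers are counted from the separated molecules and given in electronic energy, in the gas phase, at B3LYP-D3(BJ)/def2-SVP. The level of the geometries yields a barrier of 13.0 kcal/mol at B3LYP-D3(BJ)/def2-SVP in the gas phase, in electronic energy, above the separated molecules. For the step from end to end, the calculation has a -74.2 kcal/mol reaction energy at B3LYP-D3(BJ)/def2-SVP in the gas phase, in electronic energy, between the separate, relaxed molecules of the two sides.

What is that barrier worth once the level changes? Begin with B3LYP/6-31G(d). Single points there return a barrier of 18.4 kcal/mol at B3LYP/6-31G(d)//B3LYP-D3(BJ)/def2-SVP in the gas phase, in electronic energy, above the separated molecules. The whole step carries a -68.9 kcal/mol reaction energy at B3LYP/6-31G(d)//B3LYP-D3(BJ)/def2-SVP in the gas phase, in electronic energy, between the separate, relaxed molecules of the two sides. How large is the shift? Set against B3LYP-D3(BJ)/def2-SVP, B3LYP/6-31G(d)//B3LYP-D3(BJ)/def2-SVP raises the barrier, counted from the separated molecules, by 5.4 kcal/mol; both barriers are in electronic energy in the gas phase.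

A sceptic then stays on that basis set and changes the rest of the name: what does M06-2X/6-31G(d) give? The saddle point comes out with a barrier of 16.7 kcal/mol at M06-2X/6-31G(d)//B3LYP-D3(BJ)/def2-SVP in the gas phase, in electronic energy, above the separated molecules. The step as a whole comes to a -79.7 kcal/mol reaction energy at M06-2X/6-31G(d)//B3LYP-D3(BJ)/def2-SVP in the gas phase, in electronic energy, between the separate, relaxed molecules of the two sides. And the shift here? Set against B3LYP-D3(BJ)/def2-SVP, M06-2X/6-31G(d)//B3LYP-D3(BJ)/def2-SVP raises the barrier, counted from the separated molecules, by 3.7 kcal/mol; both barriers are in electronic energy in the gas phase.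

Two levels remain, both on the basis set of the geometries. What does PBE0-D3(BJ)/def2-SVP give? The calculation arrives at a barrier of 12.7 kcal/mol at PBE0-D3(BJ)/def2-SVP//B3LYP-D3(BJ)/def2-SVP in the gas phase, in electronic energy, above the separated molecules. Between the two ends of the step stands a -83.7 kcal/mol reaction energy at PBE0-D3(BJ)/def2-SVP//B3LYP-D3(BJ)/def2-SVP in the gas phase, in electronic energy, between the separate, relaxed molecules of the two sides. Is there a shift worth naming? Set against B3LYP-D3(BJ)/def2-SVP, PBE0-D3(BJ)/def2-SVP//B3LYP-D3(BJ)/def2-SVP moves the barrier, counted from the separated molecules, by 0.3 kcal/mol: the two values count as about the same; both barriers are in electronic energy in the gas phase.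

One level remains, and the same three questions go to it. Its answer for the saddle point is a barrier of 16.9 kcal/mol at ωB97X-D/def2-SVP//B3LYP-D3(BJ)/def2-SVP in the gas phase, in electronic energy, above the separated molecules. For the step from end to end there is a -81.4 kcal/mol reaction energy at ωB97X-D/def2-SVP//B3LYP-D3(BJ)/def2-SVP in the gas phase, in electronic energy, between the separate, relaxed molecules of the two sides. What remains is the shift. Set against B3LYP-D3(BJ)/def2-SVP, ωB97X-D/def2-SVP//B3LYP-D3(BJ)/def2-SVP raises the barrier, counted from the separated molecules, by 3.9 kcal/mol; both barriers are in electronic energy in the gas phase. Outside that comparison, ωB97M-V/def2-TZVP, which benchmarks usually find more accurate, gives this step a barrier of 18.7 kcal/mol and a reaction energy of -74.5 kcal/mol on the same geometries.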